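The forecaster's first thought on seeing the structures is that the three-atom partner should be a very reluctant dipole. It reasoned that this molecule would be stable and weakly polarisable, and it expected the climb to sit above that of commoner dipoles. The forecaster also reasoned that the given pairing of atoms would be an imperfect orbital match, and it expected this to push the climb up further. On geometry, the forecaster thought, probably mistakenly, that the terminal nitrogen should be the more nucleophilic end of the dipole, which in nitrous oxide is usually taken to be the oxygen. It reasoned, mistakenly, that the ester group would stabilise whatever character develops next to the carbon it sits on, whereas an ester stabilises negative charge or radical character on that carbon itself. The forecaster therefore expected the nitrogen-carbon contact to be tight at the saddle point, and it expected the oxygen-carbon contact to be long. For the look of the transition state, the forecaster guessed a central one; it argued that heat release and an unreactive dipole would pull in opposite directions.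

Let us put the molecules on the board before we bring in any number. To fix names, partner A is `[N-:7]=[N+:6]=[O:5]`, which bears O5, N6 and N7, and partner B is `C=CCOC(=O)[CH:4]=[CH2:1]`, which bears C1 and C4. The whole change reads `[N-:7]=[N+:6]=[O:5].C=CCOC(=O)[CH:4]=[CH2:1]>>C=CCOC(=O)[C@H:4]1[N:7]=[N:6][O:5][CH2:1]1`. We see from the drawing that C1 is the methylene end of the acrylate double bond. C4 is the carbon that carries the ester group. The other double bond of that molecule, in the allyl group, takes no part. O5-C1 forms and N7-C4 forms. C1-C4 drops to a single bond, and O5-N6 drops to a single bond. The product is `C=CCOC(=O)[C@@H]1CON=N1`, with a five-membered ring as drawn.

Now we ask how close the ends have come at the saddle point. For the oxygen end, the optimised structure has O5-C1 at 1.98 Å at the transition state. On that distance, the forecast of 2.40 Å for O5-C1 came out 0.42 Å too long. At the nitrogen end we find N7-C4 at 2.06 Å. The forecast of 2.05 Å for N7-C4 came out 0.01 Å too short, which counts as a hit.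

Lengths of two different kinds of bond are awkward to set side by side, and we turn to bond orders. A word on definitions: charges are IAO charges and bond orders are Wiberg bond orders in the IAO basis, at B3LYP-D3(BJ)/def2-SVP. In these terms, the bond order of O5-C1 at the transition state, 0.40, and that of N7-C4, 0.41, are about the same. As to progress, the two forming bonds have made 43% of their change in bond order on average at the transition state. Regarding the place of the saddle point along the way, the blind forecast that the transition state would be central holds: the saddle point is central.

What remains is the height of the climb, and we need a convention for it. Here the level is ωB97M-V/def2-TZVP//B3LYP-D3(BJ)/def2-SVP in the gas phase and the energies are given in enthalpy, unless something else is named; a barrier is counted from the separated molecules. We begin with how the electronic part splits between the partners: the 34.3 kcal/mol of electronic energy to distort partner A, the 7.9 kcal/mol of electronic energy to distort partner B and the electronic interaction energy of -20.0 kcal/mol between them add up to the barrier of 22.2 kcal/mol in electronic energy above the separated molecules at B3LYP-D3(BJ)/def2-SVP in the gas phase. For the whole reaction, the calculation gives a reaction energy of -6.3 kcal/mol in enthalpy between the separate, relaxed molecules of the two sides at ωB97M-V/def2-TZVP//B3LYP-D3(BJ)/def2-SVP in the gas phase. The quantity we were after all along is a barrier in enthalpy above the separated molecules at ωB97M-V/def2-TZVP//B3LYP-D3(BJ)/def2-SVP in the gas phase that comes to 27.4 kcal/mol. Against that number, the blind forecast of 27.0 kcal/mol for the barrier in enthalpy above the separated molecules at ωB97M-V/def2-TZVP//B3LYP-D3(BJ)/def2-SVP in the gas phase came out 0.4 kcal/mol too low, which counts as a hit.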